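`CN(C)C(=O)C[C:4](=[O:8])[CH2:3][SiH3:7]>>CN(C)C(=O)C[C:4]([O:8][SiH3:7])=[CH2:3]`

`COC(=O)CC[C:4](=[O:8])[CH2:3][SiH3:7]>>COC(=O)CC[C:4]([O:8][SiH3:7])=[CH2:3]`

Each of the two reactions drawn here, read from left to right, is a 1,3-shift of a silyl group from carbon to oxygen.

The single change between the two structures lies on the methylene carbon bonded to C4, the one that is not C3. In the dimethylcarbamoyl member this carbon bears a dimethylcarbamoyl group, an amide carbonyl with two methyl groups on its nitrogen. In the (methoxycarbonyl)methyl member it bears a (methoxycarbonyl)methyl group, a methylene carrying a methyl ester. Each reactant is a ketone: C4 is the carbonyl carbon, double-bonded to O8 and joined to C3, and C3 is a methylene carbon carrying the silyl group, whose silicon is Si7. In both reactions the Si7-O8 bond forms and the Si7-C3 bond breaks. C3-C4 rises to a double bond, and C4-O8 drops to a single bond. The changed group stands on none of the labelled atoms: its point of attachment is the carbon next to C4, which puts the group two bonds from that reacting atom. Each product is a silyl enol ether, with a terminal methylene at C3, the silyl group on O8, and the side chain on C4 as it was in the reactant.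

Gaps of 1.0 kcal/mol or less are left uncalled; every barrier below is computed at B3LYP-D3(BJ)/def2-SVP in the gas phase; the zero of both barriers is the reactant at its lowest located minimum; both kinds of energy are computed on one set of geometries, optimised at B3LYP-D3(BJ)/def2-SVP, with the harmonic frequencies from there; for the free energies every molecule counts as an ideal gas at 1 atm and 298.15 K.

In electronic energy the calculation gives 33.7 kcal/mol for the dimethylcarbamoyl member and 32.2 kcal/mol for the (methoxycarbonyl)methyl member; the gap is 1.5 kcal/mol, and the lower barrier is the (methoxycarbonyl)methyl member's.

For the dimethylcarbamoyl member the barrier in free energy is 34.1 kcal/mol, for the (methoxycarbonyl)methyl member it is 32.6 kcal/mol: the (methoxycarbonyl)methyl member has the lower barrier, by 1.5 kcal/mol.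

From electronic energy to free energy the dimethylcarbamoyl member's barrier moves by +0.4 kcal/mol and the (methoxycarbonyl)methyl member's by +0.4 kcal/mol: taken as the (methoxycarbonyl)methyl member's barrier less the dimethylcarbamoyl member's, the gap is -1.5 kcal/mol before the change and after, the same to the tenth.

For the 196 pairs counted in this class, which 185 reactions make up, a barrier's move has a median size of 0.4 kcal/mol, a gap's move one of 0.5 kcal/mol, and eight of ten gaps move by no more than 0.9 kcal/mol; among the 127 pairs with a called gap in electronic energy the order is the same in free energy for 105, the other way round for none and too close to call for 22; the count takes in this pair too.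

As for a further pair of this class, take the gap in electronic energy as the estimate of the gap in free energy, usually to within 0.9 kcal/mol; the barriers themselves move no further in this class: 0.4 kcal/mol in the median against 0.5 kcal/mol; the 0.9 kcal/mol comes from the spread of the gaps' moves and says nothing of the error of the harmonic treatment.

This pair's own move of the gap, 0.0 kcal/mol, lies within the 0.9 kcal/mol that covers eight cases of ten; and the order stands: the lower barrier is the (methoxycarbonyl)methyl member's in electronic energy and in free energy.

How often such an estimate holds was counted on some computed cases of the class; for further cases it may hold less often.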